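`Fc1ccccc1[C:7]#[N+:3][S-:5].OC[C:1]#[CH:8]>>OC[c:1]1[s:5][n:3][c:7](-c2ccccc2F)[cH:8]1`

`c1ccc([C:7]#[N+:3][S-:5])cc1.OC[C:1]#[CH:8]>>OC[c:1]1[s:5][n:3][c:7](-c2ccccc2)[cH:8]1`

The two reactions shown share their class: either one, taken from left to right as drawn, is a 1,3-dipolar cycloaddition of a nitrile sulfide to an alkyne.

The 2-fluorophenyl member and the phenyl member have the same alkyne on the left-hand side: C1 and C8 are joined by a triple bond, C1 carries a hydroxymethyl group and C8 a hydrogen. Beside the alkyne, each member has a nitrile sulfide built on the chain C7, N3, S5, with a triple bond C7-N3, a formal positive charge on N3 and a formal negative charge on S5. The right-hand side of each member is one molecule with a five-membered ring of one sulfur, one nitrogen and three carbons. That ring runs S5, N3, C7, C8, C1 and back to S5. Two bonds are new on the right-hand side, C7-C8 and S5-C1. The triple bonds C7-N3 and C8-C1 are gone as triple bonds, and both atom pairs stay joined as ring bonds. The one changed group is the ring carried by C7: a 2-fluorophenyl group in the 2-fluorophenyl member, a phenyl group in the phenyl member. On both sides of each reaction it sits directly on C7, an atom whose bonds change. The fluorine stands on the ring carbon adjacent to the carbon bonded to C7.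

Either member's reaction energy is a difference between the separate, relaxed molecules of the two sides: right-hand side less left-hand side; reaction energies are ranked with their signs, the more negative being the lower, and not ranked at 1.0 kcal/mol or less apart; only the level changes; the reaction energies stay electronic and in the gas phase; structures are not part of the comparison: reactants and products are those optimised at B3LYP-D3(BJ)/def2-SVP for both levels.

At B3LYP/def2-SVP, -75.4 kcal/mol is computed as the reaction energy of the 2-fluorophenyl member, -74.0 kcal/mol as that of the phenyl member: a difference of 1.4 kcal/mol, and the 2-fluorophenyl member lies lower.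

At B3LYP-D3(BJ)/def2-SVP the 2-fluorophenyl member shows a reaction energy of -83.1 kcal/mol, the phenyl member one of -81.6 kcal/mol; the 2-fluorophenyl member's reaction energy is the lower of the two, by 1.5 kcal/mol.

Run the phenyl member's reaction forwards and the 2-fluorophenyl member's backwards, on paper: the energy of that exchange is the phenyl member's reaction energy less the 2-fluorophenyl member's.

The step from B3LYP/def2-SVP to B3LYP-D3(BJ)/def2-SVP changes the reaction energy of the 2-fluorophenyl member by -7.7 kcal/mol and that of the phenyl member by -7.6 kcal/mol: the difference goes from +1.4 kcal/mol to +1.5 kcal/mol, a change of 0.1 kcal/mol.

Within the class (434 counted pairs from 325 reactions), signs aside, the median is 8.4 kcal/mol for a reaction energy's shift and 0.3 kcal/mol for a difference's change, and 0.9 kcal/mol bounds the change in eight pairs out of ten; a lower member can be named at B3LYP/def2-SVP in 262 pairs: at B3LYP-D3(BJ)/def2-SVP the same member is lower in 212, the other in none, and the call is too close in 50; the pairs counted for the class include this pair.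

For one more pair from the class, the difference at B3LYP/def2-SVP serves as the estimate at B3LYP-D3(BJ)/def2-SVP, to within 0.9 kcal/mol eight times out of ten; in 212 of the 262 ranked pairs the lower member stays the same; one reaction energy alone shifts by 8.4 kcal/mol in the median, at least double the 0.3 kcal/mol of a difference; the counts compare one setting with the other and give no verdict on either level.

Carried over unchanged, this pair's difference would be off by 0.1 kcal/mol, within the 0.9 kcal/mol allowed; and the 2-fluorophenyl member keeps the lower reaction energy from B3LYP/def2-SVP to B3LYP-D3(BJ)/def2-SVP.

How often such an estimate holds was counted on some computed cases of the class; for further cases it may hold less often.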